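`C[SiH:9](C)[C@H:4]1[CH:1]=[CH:2][CH:3]=[C:8]1c1ccc(F)cc1`

A: On the ring of the reactant, C4 carries the dimethylsilyl group and a hydrogen, and its neighbour C8 carries the fluorophenyl group. The step as drawn is `C[SiH:9](C)[C@H:4]1[CH:1]=[CH:2][CH:3]=[C:8]1c1ccc(F)cc1>>C[SiH:9](C)[C@@:8]1(c2ccc(F)cc2)[CH:4]=[CH:1][CH:2]=[CH:3]1`.

B: Which bonds change?

A: Si9-C8 forms and Si9-C4 breaks. C4-C1 rises to a double bond, C3-C2 rises to a double bond, C8-C3 drops to a single bond and C2-C1 drops to a single bond. C8 then carries both the silicon and the fluorophenyl group, and C4 keeps its hydrogen.

A: The step drawn here, read from left to right, is a [1,5]-sigmatropic shift of a silyl group around a cyclopentadiene ring.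

B: Then what is open? How high is the saddle point, and what does "the barrier" mean when one saddle point can be quoted in several ways? From which point is it counted, and with which method?

A: Take one convention for a start. Energies are given in electronic energy at ωB97M-V/def2-TZVP//B3LYP-D3(BJ)/def2-SVP in the gas phase, unless something else is named, and a barrier is counted from the reactant at its lowest located minimum. The calculation finds for the step a barrier of 15.1 kcal/mol in electronic energy above the reactant at its lowest located minimum at ωB97M-V/def2-TZVP//B3LYP-D3(BJ)/def2-SVP in the gas phase.

B: That is one zero. Where else can the count begin?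

A: At the end of the path itself: the step shows a barrier of 14.3 kcal/mol in electronic energy above the minimum at the reactant end of the path at ωB97M-V/def2-TZVP//B3LYP-D3(BJ)/def2-SVP in the gas phase.

B: Keep the geometries and change the method. What comes out?

A: On the geometries optimised at B3LYP-D3(BJ)/def2-SVP, the saddle point's and those of the minima on both sides, the barrier in electronic energy above the reactant at its lowest located minimum in the gas phase comes to 17.4 kcal/mol at B3LYP-D3(BJ)/def2-SVP, 14.9 kcal/mol at M06-2X/6-311+G(d,p), 14.4 kcal/mol at M06-2X/def2-TZVP, 17.0 kcal/mol at ωB97X-D/def2-TZVP and 15.1 kcal/mol at ωB97M-V/def2-TZVP.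

B: Taken against the method of the geometry, what is each shift?

A: One at a time. Going from B3LYP-D3(BJ)/def2-SVP to M06-2X/6-311+G(d,p)//B3LYP-D3(BJ)/def2-SVP, in electronic energy in the gas phase, lowers the barrier, counted from the reactant at its lowest located minimum, by 2.5 kcal/mol.

B: And the second?

A: Next, going from B3LYP-D3(BJ)/def2-SVP to M06-2X/def2-TZVP//B3LYP-D3(BJ)/def2-SVP, in electronic energy in the gas phase, lowers the barrier, counted from the reactant at its lowest located minimum, by 3.0 kcal/mol.

B: The third?

A: Here, going from B3LYP-D3(BJ)/def2-SVP to ωB97X-D/def2-TZVP//B3LYP-D3(BJ)/def2-SVP, in electronic energy in the gas phase, moves the barrier, counted from the reactant at its lowest located minimum, by 0.4 kcal/mol, which counts as about the same.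

B: That leaves the continuum models. What do they do to the barrier?

A: Going from the gas phase to a conductor-like polarizable continuum model of acetonitrile at B3LYP-D3(BJ)/def2-SVP, in electronic energy, moves the barrier, counted from the reactant at its lowest located minimum, by 0.7 kcal/mol, which counts as about the same, and going from the gas phase to the SMD (solvation model based on density) continuum model of acetonitrile at B3LYP-D3(BJ)/def2-SVP, in electronic energy, moves the barrier, counted from the reactant at its lowest located minimum, by 0.7 kcal/mol, which counts as about the same.

B: The other pair?

A: Going from the gas phase to a conductor-like polarizable continuum model of toluene at B3LYP-D3(BJ)/def2-SVP, in electronic energy, moves the barrier, counted from the reactant at its lowest located minimum, by 0.4 kcal/mol, which counts as about the same, and going from the gas phase to the SMD (solvation model based on density) continuum model of toluene at B3LYP-D3(BJ)/def2-SVP, in electronic energy, moves the barrier, counted from the reactant at its lowest located minimum, by 0.2 kcal/mol, which counts as about the same.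

B: Where does the step lead?

A: The step has a reaction energy in electronic energy between the minima at the two ends of the path at B3LYP-D3(BJ)/def2-SVP in the gas phase that comes to 6.4 kcal/mol. The path has a reaction energy in electronic energy between the minima at the two ends of the path at ωB97M-V/def2-TZVP//B3LYP-D3(BJ)/def2-SVP in the gas phase that comes to 4.7 kcal/mol.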